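In `O=[C:3]=[C:7](c1ncco1)c1ncco1.CO[C:8]#[CH:9]>>CO[C:8]1=[CH:9][C:7](c2ncco2)(c2ncco2)[C:3]1=O`, you have two bonds to make, C7-C9 and C3-C8, and two existing bonds that lose order, C7-C3 and C8-C9. The step drawn here, read from left to right, is a [2+2] cycloaddition of a ketene with an alkyne to a cyclobutenone.

What are you looking at on the left? The ketene has an oxygen double-bonded to C3, and C3 is double-bonded in turn to C7. C7 carries two oxazole rings, each joined to it through the ring carbon that lies between the ring nitrogen and the ring oxygen. C7 bears no hydrogen. And the partner? That is methoxyacetylene, with a triple bond between C8 and C9, a methoxy group on C8 and a hydrogen on C9.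

Which end of the alkyne goes to which end of the ketene? C9, the carbon with the hydrogen, bonds to C7, the carbon with the two oxazole rings. C8, the carbon with the methoxy group, bonds to C3, the carbon with the oxygen. Now look at the drawn orders. C7-C3 drops to a single bond. C8-C9 drops to a double bond.

What do you get on the right? You get a four-membered ring of C3, C7, C9 and C8. C3 is its carbonyl carbon, and C7 now has four carbon neighbours.

As its zero a barrier has the separated molecules; the geometries are those optimised in the gas phase, and a solvent model enters by single-point energies on them; all barriers rest on electronic energies from B3LYP-D3(BJ)/def2-SVP. In the gas phase this step's barrier is 13.1 kcal/mol; in a conductor-like polarizable continuum model of acetonitrile it is 12.2 kcal/mol, and the shift is -0.9 kcal/mol. Across the 99 steps counted in this class, the median shift of the barrier is -1.7 kcal/mol; eight of ten lie between -3.1 kcal/mol and -0.4 kcal/mol; this step, itself counted, lies within that span. For a further step that belongs to this class, the class's rule gives that step's barrier in the conductor-like model of acetonitrile as the one in the gas phase less 1.7 kcal/mol, in most cases within 1.4 kcal/mol, the span's greatest distance from the median; such a margin leaves the continuum model's own error aside; the margin of this class is larger than half of its median shift (1.4 kcal/mol against 1.7 kcal/mol): in eight of ten counted steps the barrier shifts the same way, by -3.1 kcal/mol at one end and -0.4 kcal/mol at the other, so the class gives the direction and not the size. With this step's own numbers the rule reads 13.1 kcal/mol less 1.7 kcal/mol, or 11.4 kcal/mol; the calculation in the conductor-like model of acetonitrile gives 12.2 kcal/mol, and that leaves 0.8 kcal/mol, inside the margin; with nothing taken off the gap would be 0.9 kcal/mol.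

How often such an estimate holds was counted on some computed cases of the class; for further cases it may hold less often.

B3LYP-D3(BJ)/def2-SVP puts this step's gas-phase barrier too low: on the same geometries ωB97M-V/def2-TZVP gives 21.8 kcal/mol.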